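`[RhH2+:5]<-1<-2(<-[P:3](C)(C)c3ccccc3[P:6]1(C)C)(<-[CH:4](=[CH2:1]2)CC(C)(C)CN[C@H]1[C@@H]([C@@H](O)[C@@]2(OCC=CCC2)[C@H](C1)N)O)<-[OH]C`

The organic partner is a chain whose terminal alkene, C4-C1, sits side-on on Rh5. Counting out from C4, the chain runs through a methylene group, a carbon with twin methyl groups and another methylene group to a nitrogen, which joins a cyclohexane ring. That ring has hydroxyl groups on neighbouring carbons, an amino group, and a spiro carbon shared with a second ring that holds an oxygen and its own alkene. You asked what it costs H5 to leave the metal for C1, and here is the step: `[RhH2+:5]<-1<-2(<-[P:3](C)(C)c3ccccc3[P:6]1(C)C)(<-[CH:4](=[CH2:1]2)CC(C)(C)CN[C@H]1[C@@H]([C@@H](O)[C@@]2(OCC=CCC2)[C@H](C1)N)O)<-[OH]C>>[RhH+:5]<-1([C@H:4]([CH3:1])CC(CN[C@H]2[C@H](O)[C@H]([C@]3([C@H](C2)N)OCC=CCC3)O)(C)C)(<-[P:6](C)(c2ccccc2[P:3]1(C)C)C)<-[OH]C` What happens here is a hydride shift from a cationic rhodium dihydride to the end carbon of a bound alkene. C1-H5 forms while Rh5-H5 and Rh5-C1 turn into an agostic contact. In the starting complex Rh5 holds bis(dimethylphosphino)benzene and methanol. The origin of energies and coordinates is the neural network potential OrbMol v2. The alkene starts lined up with the bond from Rh5 to H5, so no turn is in the barrier. The whole bears a single positive charge, and the counterion was left out. One arrangement of the ligands was computed.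

The forecaster saw a note on the starting form, the drawing and the kind of step, and no number. The forecaster reasoned that the metal was an electron-poor cation whose hydrides were loosened by the strongly donating diphosphine, and that little reorganisation stood in the way, so H5 ought to slide over to C1 through a tight ring-like arrangement at small cost. The main expense, it judged, lay at C4, which carried the bulky chain and had to tighten its hold on the metal as a hindered secondary alkyl. It gave the distant amine and sugar-like part little weight, apart from incidental contacts. Trading a metal-hydrogen bond and an alkene pi bond for a carbon-hydrogen bond and a metal-carbon sigma bond looked favourable to it, though an unsaturated product and the strain at C4 seemed to take back part of the gain, leaving a moderately downhill step. A low barrier on a downhill step pointed it towards an early saddle point, with Rh5-H5 stretched only a little.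

Now turn to what the calculation found. OrbMol v2 approximates ωB97M-V/def2-TZVPD, and a small network taught at that level on like steps corrected its electronic energies. The electronic energies hold no zero-point energy, and a hydrogen moves in this step. Gas-phase electronic energy is meant, counted from the starting minimum. The step passes through a saddle point 6.1 kcal/mol above the start. The barrier comes from a single initial conformer. For the barrier the guess stood at 7.0 kcal/mol, 0.9 kcal/mol too high. That same peak leaves 4.2 kcal/mol for the reverse step. The second minimum sits 1.9 kcal/mol above the first. On end minus start the forecaster named -11.0 kcal/mol, which is 12.9 kcal/mol too low.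

Next, follow the atoms, beginning with the traveller itself. Rh5-H5 measures 1.63 Å at the transition state, against 1.58 Å in the reactant form and 1.84 Å in the product form. On Rh5-H5 in the transition state the forecaster gave 1.67 Å, which is 0.04 Å too long. The saddle-point length of C1-H5 is left out, as the method fixes it less well. In the product form C1-H5 reads 1.20 Å. Though it is not drawn, at the end H5 and C1 are still held by Rh5, an agostic contact. Then come the alkene carbons. At the transition state Rh5-C1 is 2.25 Å; it is 2.28 Å in the reactant form and 2.31 Å in the product form. C4-C1 goes from 1.37 Å through 1.42 Å at the saddle to 1.49 Å. Rh5-C4 is 2.14 Å at the transition state and 2.06 Å in the product form. Last, look at the chelate. Rh5-P3 goes from 2.37 Å in the reactant form to 2.31 Å at the transition state and to 2.23 Å in the product form. Rh5-P6 goes from 2.25 Å in the reactant form to 2.30 Å at the transition state and to 2.35 Å in the product form. The other steps of the cycle were left out.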